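The question is what separates the two orientations in which the diazo ester `COC(=O)C(C)=[N+]=[N-]` can add across the triple bond of `C#Cc1ncco1`, in bonds, in transition-state geometry and in barrier.

The answer starts with the structures as drawn. In `COC(=O)[C:4](C)=[N+:6]=[N-:8]` the carbon C4 carries a methyl group and a methyl ester group and is double-bonded to N6, and N6 is joined to the terminal nitrogen N8. In `c1coc([C:1]#[CH:5])n1` the triple bond runs between C1 and C5. C1 carries the oxazole ring, attached through the ring carbon that stands between oxygen and nitrogen, and C5 carries a hydrogen. The three-atom chain therefore runs from C4, a carbon with two substituents, to the bare nitrogen N8, and the alkyne joins the substituted carbon C1 to the terminal carbon C5.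

These four atoms set up a fork. Two new bonds must close a ring, and C4 and N8 can meet C1 and C5 in two ways. On the path named substituted carbon at carbon, C4-C1 forms and N8-C5 forms, and the product is `COC(=O)[C@@:4]1(C)[N:6]=[N:8][CH:5]=[C:1]1c1ncco1`. On the path named substituted carbon at nitrogen, C4-C5 forms and N8-C1 forms, and the product is `COC(=O)[C@:4]1(C)[CH:5]=[C:1](c2ncco2)[N:8]=[N:6]1`. Both products hold a five-membered ring made of C4, N6, N8, C1 and C5, with the methyl and ester groups on C4. In both, C4-N6 drops to a single bond, and C1-C5 stands as a double bond in the ring.

The forecaster reasoned that the oxazole ring would polarise the alkyne and leave C5 as the exposed, more electrophilic end. The forecaster judged that C4 would still act as the donor end of the dipole despite its ester group. The best orbital match should then pair C4 with C5 and N8 with C1. It reasoned that the two substituted centres would have to bond directly on the substituted carbon at carbon path, and that this would twist the transition state. On the other path C4 would meet the hydrogen-bearing C5, and the small nitrogen end would take the ring-bearing carbon. The forecaster expected that the substituted carbon at nitrogen path would have the lower barrier.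

For the energies, the level is ωB97M-V/def2-TZVP//B3LYP-D3(BJ)/def2-SVP in the gas phase, the energies are given in electronic energy and a barrier is counted from the separated molecules, unless something else is named. The blind forecast that the substituted carbon at nitrogen path would have the lower barrier does not hold: the barrier in electronic energy above the separated molecules at ωB97M-V/def2-TZVP//B3LYP-D3(BJ)/def2-SVP in the gas phase on the substituted carbon at carbon path, 14.9 kcal/mol, and that on the substituted carbon at nitrogen path, 15.2 kcal/mol, are about the same.

Next come the geometries of the two saddle points. On each path the reacting atoms form a ring of five atoms at the transition state, and the shape is s-trans: the non-reacting carbonyl group on C4 has its oxygen on the side of its bond to C4 away from the double bond C4-N6. Bringing the ring-bearing carbon up to C4 gives a saddle point with 2.31 Å for C4-C1 and 2.11 Å for N8-C5 at the transition state of the substituted carbon at carbon path. Bringing the ring-bearing carbon up to N8 gives a saddle point with 2.16 Å for C4-C5 and 2.36 Å for N8-C1 at the transition state of the substituted carbon at nitrogen path.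

For the electronic description, charges are IAO charges and bond orders are Wiberg bond orders in the IAO basis, at B3LYP-D3(BJ)/def2-SVP. As to how far the reaction has come at these points, the transition state is early in both paths. Of the alkyne carbons, the saddle point with C4 facing C1 shows C1 with a charge of -0.08 e at the transition state of the substituted carbon at carbon path and C5 with a charge of -0.18 e. The opposite orientation shows C5 with a charge of -0.19 e at the transition state of the substituted carbon at nitrogen path and C1 with a charge of -0.08 e. At the outer atoms of the chain, the two paths are about the same in the charge on C4 and the charge on N8, all at the transition state.

Now the gap between the two barriers. The barrier in electronic energy above the separated molecules at ωB97M-V/def2-TZVP//B3LYP-D3(BJ)/def2-SVP in the gas phase of the substituted carbon at nitrogen path and that of the substituted carbon at carbon path lie 0.3 kcal/mol apart, which counts as about the same. The substituted carbon at carbon path and the substituted carbon at nitrogen path lie too close to name a winner.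

The products differ in the neighbour of the oxazole-bearing C1, which is C4 in one ring and N8 in the other. For the overall change, the reaction energy in electronic energy between the separate, relaxed molecules of the two sides at ωB97M-V/def2-TZVP//B3LYP-D3(BJ)/def2-SVP in the gas phase on the substituted carbon at nitrogen path, -51.6 kcal/mol, is higher than that on the substituted carbon at carbon path, -54.8 kcal/mol. Beside these stands a second comparison of barriers: the barrier in electronic energy above the separated molecules at B3LYP-D3(BJ)/def2-SVP in the gas phase on the substituted carbon at nitrogen path, 12.0 kcal/mol, is higher than that on the substituted carbon at carbon path, 10.5 kcal/mol.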